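`[CH:9]#[N+:1][O-:2].CCS(=O)(=O)[C:3]#[N:5]`

Question: how high is the barrier of this step, and how does that number vary with its starting point, the level of theory and the medium?

The ring in which the bonds change has five atoms: C9, N1 and O2 of `[CH:9]#[N+:1][O-:2]`, C3 and N5 of `CCS(=O)(=O)[C:3]#[N:5]`. The step as drawn runs `[CH:9]#[N+:1][O-:2].CCS(=O)(=O)[C:3]#[N:5]>>CCS(=O)(=O)[c:3]1[o:2][n:1][cH:9][n:5]1`. As drawn, from left to right, this step is a 1,3-dipolar cycloaddition of a nitrile oxide to a nitrile. Two bonds form, C9-N5 and O2-C3, and they close the ring of `CCS(=O)(=O)[c:3]1[n:5][cH:9][n:1][o:2]1`. C9 and N1 are joined by a triple bond in the one molecule, C3 and N5 in the other, and O2 is bonded to N1. C3 bears the ethylsulfonyl group, which stays on that carbon in the product. In the product ring O2 stands between N1 and C3, and N5 between C3 and C9. How high is the saddle point between these ends, and from where is it counted?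

What follows is electronic energy at ωB97M-V/def2-TZVP on geometries from B3LYP-D3(BJ)/def2-SVP in the gas phase wherever nothing else is named, with each barrier counted from the separated molecules. The saddle point of the step has a barrier of 12.1 kcal/mol in electronic energy above the separated molecules at ωB97M-V/def2-TZVP//B3LYP-D3(BJ)/def2-SVP in the gas phase.

The two partners also form a complex at the reactant end of the path, and that minimum is a starting point of its own. Counted from there, the same saddle point has a barrier of 18.3 kcal/mol in electronic energy above the complex of the two partners at ωB97M-V/def2-TZVP//B3LYP-D3(BJ)/def2-SVP in the gas phase. How far apart do the two zeros lie at the level of the geometries? Counted from the complex of the two partners the barrier in electronic energy at B3LYP-D3(BJ)/def2-SVP in the gas phase is 7.9 kcal/mol higher than counted from the separated molecules. One caution: in a basis of this size each partner borrows the other's basis functions once the two are close, which lowers the complex and the transition state by a few kcal/mol against the separated molecules (basis-set superposition).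

What do other levels make of the same geometries? The barrier in electronic energy above the separated molecules in the gas phase, always with the saddle point and the minima on both sides as optimised at B3LYP-D3(BJ)/def2-SVP, comes to 7.5 kcal/mol at B3LYP-D3(BJ)/def2-SVP, 11.0 kcal/mol at B3LYP/6-31G(d), 7.7 kcal/mol at PBE0-D3(BJ)/def2-SVP, 10.2 kcal/mol at PBE0-D3(BJ)/def2-TZVP and 12.1 kcal/mol at ωB97M-V/def2-TZVP. How far does each alternative stand from the level of the geometries? Taking three of them in turn, in electronic energy in the gas phase, the change from B3LYP-D3(BJ)/def2-SVP to B3LYP/6-31G(d)//B3LYP-D3(BJ)/def2-SVP raises the barrier, counted from the separated molecules, by 3.5 kcal/mol. For the next, in electronic energy in the gas phase, the change from B3LYP-D3(BJ)/def2-SVP to PBE0-D3(BJ)/def2-SVP//B3LYP-D3(BJ)/def2-SVP moves the barrier, counted from the separated molecules, by 0.2 kcal/mol, which counts as about the same. For the third, in electronic energy in the gas phase, the change from B3LYP-D3(BJ)/def2-SVP to PBE0-D3(BJ)/def2-TZVP//B3LYP-D3(BJ)/def2-SVP raises the barrier, counted from the separated molecules, by 2.7 kcal/mol.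

Last comes the medium, with two continuum models for each of two solvents. What do they do to the barrier? Taking the first solvent, going from the gas phase to a conductor-like polarizable continuum model of acetonitrile at B3LYP-D3(BJ)/def2-SVP, in electronic energy, raises the barrier, counted from the separated molecules, by 3.5 kcal/mol. With its other model, going from the gas phase to the SMD (solvation model based on density) continuum model of acetonitrile at B3LYP-D3(BJ)/def2-SVP, in electronic energy, raises the barrier, counted from the separated molecules, by 2.1 kcal/mol. Turning to the second solvent, going from the gas phase to a conductor-like polarizable continuum model of toluene at B3LYP-D3(BJ)/def2-SVP, in electronic energy, raises the barrier, counted from the separated molecules, by 1.9 kcal/mol. With its other model, going from the gas phase to the SMD (solvation model based on density) continuum model of toluene at B3LYP-D3(BJ)/def2-SVP, in electronic energy, moves the barrier, counted from the separated molecules, by 0.9 kcal/mol, which counts as about the same.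

Where does the step lead? The step has a reaction energy in electronic energy between the minima at the two ends of the path at ωB97M-V/def2-TZVP//B3LYP-D3(BJ)/def2-SVP in the gas phase that comes to -53.8 kcal/mol. The path has a reaction energy in electronic energy between the minima at the two ends of the path at B3LYP-D3(BJ)/def2-SVP in the gas phase that comes to -49.0 kcal/mol.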